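On seeing `O=[C:7]1[CH2:5][C@@:6](c2cccnc2)(C(F)(F)F)[O:4]1>>O=[C:7]=[CH2:5].FC(F)(F)[C:6](c1cccnc1)=[O:4]`, the forecaster reasoned that the ring would fall apart into ketene and a ketone. The step drawn here, read from left to right, is a [2+2] cycloreversion of a beta-lactone to a ketene and a carbonyl compound. The beta-lactone `O=[C:7]1[CH2:5][C@@:6](c2cccnc2)(C(F)(F)F)[O:4]1` has a four-membered ring. Its ring atoms run from the carbonyl carbon C7 to the methylene carbon C5, then to C6 and on to O4, which closes back to C7. C6 bears a trifluoromethyl group and a pyridyl ring besides its bonds to C5 and O4. C7 keeps its carbonyl oxygen in the ketene. Two ring bonds break, C5-C6 and O4-C7, while C5-C7 rises to a double bond and C6-O4 rises to a double bond. C5 and C7 end up in the ketene `C=C=O`, and C6 and O4 end up in the ketone `O=C(c1cccnc1)C(F)(F)F`.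

The forecaster pictured C6 taking on positive character as C5-C6 stretched. It reasoned that the lone pair of O4 would stabilise that character, with C5 and C7 taking on enolate character. The forecaster argued that the pyridyl ring would help the cationic centre a little by conjugation. It argued that the trifluoromethyl group would oppose that centre through induction. The forecaster concluded that the polarization would be real but not extreme. The forecaster guessed its length for C5-C6 at the transition state from this polarization. The forecaster expected the ester-type bond O4-C7 to resist stretching differently and to lengthen only as carbonyl character grew at C6. The forecaster reasoned that the step would trade two strong sigma bonds for two new pi bonds. It judged that the reaction would be substantially uphill and that the release from opening the small ring would compensate only in part. The forecaster thought that the electron-poor ketone carbonyl would be no help to the barrier. The forecaster inferred that the transition state would lie on the late side of the path, since the reaction would be uphill and the saddle point would already show cleavage of C5-C6 and carbonyl formation.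

Now the computed geometry. The path has a single stage. For the carbon-carbon ring bond the computed path runs from C5-C6 at 1.55 Å at the reactant end of the path to C5-C6 at 2.18 Å at the transition state. The forecast of 2.15 Å for C5-C6 was 0.03 Å too short, which counts as a hit. The carbon-oxygen ring bond opens from O4-C7 at 1.38 Å at the reactant end of the path to O4-C7 at 1.85 Å at the transition state. As for this length, the forecast of 1.85 Å for O4-C7 was exactly right, which counts as a hit.

The energy of the step is the next question. What follows is enthalpy at B3LYP-D3(BJ)/def2-SVP in the gas phase wherever nothing else is named, with each barrier counted from the reactant at its lowest located minimum. Between the two ends of the step, the calculation finds a reaction energy in enthalpy between the separate, relaxed molecules of the two sides at B3LYP-D3(BJ)/def2-SVP in the gas phase that comes to 27.8 kcal/mol. The saddle point stands at a 50.9 kcal/mol barrier in enthalpy above the reactant at its lowest located minimum at B3LYP-D3(BJ)/def2-SVP in the gas phase. The blind forecast of 48.0 kcal/mol for the barrier in enthalpy above the reactant at its lowest located minimum at B3LYP-D3(BJ)/def2-SVP in the gas phase was 2.9 kcal/mol too low.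

The state of the bonds at the saddle point comes next. Bond orders are Wiberg bond orders in the IAO basis and charges are IAO charges. The ring carbon C6 carries 0.18 e on C6 at the reactant end of the path and then 0.29 e on C6 at the transition state. On O4 the calculation has -0.36 e on O4 at the reactant end of the path and then -0.45 e on O4 at the transition state. The methylene carbon C5 has -0.33 e on C5 at the reactant end of the path and then -0.44 e on C5 at the transition state. The carbonyl carbon C7 has 0.54 e on C7 at the reactant end of the path and then 0.49 e on C7 at the transition state. The saddle point shows a bond order of 0.37 for C5-C6 and a bond order of 0.38 for O4-C7. Beside them stand a bond order of 1.34 for C5-C7 and a bond order of 1.33 for C6-O4. C5-C6 stands at 62% of its change in bond order, and O4-C7 stands at 63% of its change in bond order. At the transition state, O4-C7 and C5-C6 are about equally far along, with a synchronicity of 1.00 at the transition state. On average the two breaking bonds stand at 62% of their change in bond order at the transition state. The blind forecast that the transition state would be late holds: this is a late transition state.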